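I start from the drawing: `CC(C)/[CH:6]=[S+:4]/[O-:5].C[C:7](CC#N)=[CH2:2]>>CC(C)[C@@H:6]1[S:4][O:5][C@@:7](C)(CC#N)[CH2:2]1`. C6 carries an isopropyl group and one hydrogen, and S4 stands between C6 and O5. On the alkene, C7 carries a methyl group and a cyanomethyl group, while C2 is a methylene end. Two bonds form, C6-C2 and O5-C7. C6-S4 drops to a single bond, and C2-C7 drops to a single bond. The product ring holds five atoms: C6, S4, O5, C7 and C2.

The step drawn here, read from left to right, is a 1,3-dipolar cycloaddition of a sulfine (a thiocarbonyl oxide) to an alkene. This sulfine has two forms, and this step starts from the one with the larger group on carbon across from the oxygen; its barrier and reaction energy count from that form alone.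

How high is the saddle point? And which number do I call the barrier, when the kind of energy, the level and the medium can each change? I settle the convention now: what follows is electronic energy at ωB97M-V/def2-TZVP on geometries from B3LYP-D3(BJ)/def2-SVP in the gas phase, with each barrier counted from the separated molecules, wherever nothing else is named. The calculation puts this step at a 15.0 kcal/mol barrier at ωB97M-V/def2-TZVP//B3LYP-D3(BJ)/def2-SVP in the gas phase, in electronic energy, above the separated molecules.

I take the kinds of energy next, one term at a time. Zero-point energy is the energy that a molecule keeps in its vibrations even at absolute zero. With that term in, the step has a 16.5 kcal/mol barrier at ωB97M-V/def2-TZVP//B3LYP-D3(BJ)/def2-SVP in the gas phase, in electronic energy with zero-point energy, above the separated molecules. Enthalpy shows a 15.8 kcal/mol barrier at ωB97M-V/def2-TZVP//B3LYP-D3(BJ)/def2-SVP in the gas phase, in enthalpy, above the separated molecules. I move on to free energy and take the harmonic form: the step has a 29.8 kcal/mol barrier at ωB97M-V/def2-TZVP//B3LYP-D3(BJ)/def2-SVP in the gas phase, in free energy (harmonic, 1 atm), above the separated molecules. Now I treat the low modes separately, and I find a 30.5 kcal/mol barrier at ωB97M-V/def2-TZVP//B3LYP-D3(BJ)/def2-SVP in the gas phase, in free energy (low modes after Grimme, 1 atm), above the separated molecules. I change the standard state, and the harmonic form shows a 27.9 kcal/mol barrier at ωB97M-V/def2-TZVP//B3LYP-D3(BJ)/def2-SVP in the gas phase, in free energy (harmonic, 1 M), above the separated molecules. The low-mode form at that standard state shows a 28.6 kcal/mol barrier at ωB97M-V/def2-TZVP//B3LYP-D3(BJ)/def2-SVP in the gas phase, in free energy (low modes after Grimme, 1 M), above the separated molecules.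

Now I hold the geometries and swap the method. Keeping the structures of the saddle point and of the minima on both sides as B3LYP-D3(BJ)/def2-SVP gave them, the barrier in electronic energy above the separated molecules in the gas phase is 3.9 kcal/mol at B3LYP-D3(BJ)/def2-SVP, 7.0 kcal/mol at M06-2X/6-31G(d), 12.2 kcal/mol at PBE0-D3(BJ)/def2-TZVP, 9.1 kcal/mol at ωB97X-D/def2-SVP and 15.0 kcal/mol at ωB97M-V/def2-TZVP. I set each one against the level of the geometries. To begin, with B3LYP-D3(BJ)/def2-SVP as the reference, M06-2X/6-31G(d)//B3LYP-D3(BJ)/def2-SVP gives a barrier, counted from the separated molecules, that is 3.1 kcal/mol higher, in electronic energy in the gas phase. Next, with B3LYP-D3(BJ)/def2-SVP as the reference, PBE0-D3(BJ)/def2-TZVP//B3LYP-D3(BJ)/def2-SVP gives a barrier, counted from the separated molecules, that is 8.3 kcal/mol higher, in electronic energy in the gas phase. Then, with B3LYP-D3(BJ)/def2-SVP as the reference, ωB97X-D/def2-SVP//B3LYP-D3(BJ)/def2-SVP gives a barrier, counted from the separated molecules, that is 5.2 kcal/mol higher, in electronic energy in the gas phase.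

What does a continuum around the molecules do to the barrier? I go through two models in each of two solvents. To begin, at B3LYP-D3(BJ)/def2-SVP, in electronic energy, a conductor-like polarizable continuum model of toluene in place of the gas phase raises the barrier, counted from the separated molecules, by 1.9 kcal/mol. Next, at B3LYP-D3(BJ)/def2-SVP, in electronic energy, the SMD (solvation model based on density) continuum model of toluene in place of the gas phase raises the barrier, counted from the separated molecules, by 2.2 kcal/mol. For the second solvent, at B3LYP-D3(BJ)/def2-SVP, in electronic energy, a conductor-like polarizable continuum model of acetonitrile in place of the gas phase raises the barrier, counted from the separated molecules, by 3.6 kcal/mol. Then, at B3LYP-D3(BJ)/def2-SVP, in electronic energy, the SMD (solvation model based on density) continuum model of acetonitrile in place of the gas phase raises the barrier, counted from the separated molecules, by 3.3 kcal/mol.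

Where does the step lead? The step ends at a -29.2 kcal/mol reaction energy at ωB97M-V/def2-TZVP//B3LYP-D3(BJ)/def2-SVP in the gas phase, in electronic energy, between the minima at the two ends of the path. Its geometry level gives a -33.3 kcal/mol reaction energy at B3LYP-D3(BJ)/def2-SVP in the gas phase, in electronic energy, between the minima at the two ends of the path.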